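`c1coc(/[CH:8]=[CH:9]/[CH:7]=[CH2:6])c1.c1coc(C[CH:4]=[O:1])n1`

One change between the two structures: the group on C8 is 2-furyl in one member and methoxymethyl in the other. The 2-furyl reaction as drawn is `c1coc(/[CH:8]=[CH:9]/[CH:7]=[CH2:6])c1.c1coc(C[CH:4]=[O:1])n1>>c1coc([C@@H:8]2[CH:9]=[CH:7][CH2:6][C@H:4](Cc3ncco3)[O:1]2)c1`, and the methoxymethyl reaction is `COC/[CH:8]=[CH:9]/[CH:7]=[CH2:6].c1coc(C[CH:4]=[O:1])n1>>COC[C@@H:8]1[CH:9]=[CH:7][CH2:6][C@H:4](Cc2ncco2)[O:1]1`. The aldehyde `O=CCc1ncco1` is the same molecule in both.

Reading the drawings: C6, the bare methylene end of the diene, bonds to the aldehyde carbon C4, and the aldehyde oxygen O1 bonds to C8, the diene end that carries the varied group. Two bonds form, C6-C4 and C8-O1, and a six-membered ring closes with one oxygen in it. In the same step C7-C9 rises to a double bond and C4-O1, C6-C7 and C8-C9 drop to single bonds. The varied group therefore sits directly on an atom that gains a bond, and C6 at the other end of the diene carries no group at all.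

Open questions for later me: how high is each barrier? How far has the bond at the substituted carbon come at each transition state? Does the bond at the other end of the diene respond as well?

Convention for everything below: unless something else is named, an energy here is an electronic energy at ωB97M-V/def2-TZVP on geometries from B3LYP-D3(BJ)/def2-SVP in the gas phase and a barrier is counted from the separated molecules. On the barrier, the calculation says that going from the 2-furyl member to the methoxymethyl member lowers the barrier in electronic energy above the separated molecules at ωB97M-V/def2-TZVP//B3LYP-D3(BJ)/def2-SVP in the gas phase by 2.4 kcal/mol, from 20.5 kcal/mol to 18.1 kcal/mol.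

Now the two transition states. In each, the reacting atoms form a ring of six atoms, and the shape is endo. The bond orders are of Wiberg's kind, in the IAO basis, at B3LYP-D3(BJ)/def2-SVP.

Start at the atom carrying the change. How far has C8-O1 come? Here, the share of its change in bond order that C8-O1 has made at the transition state of the methoxymethyl member, 32%, is larger than that at the transition state of the 2-furyl member, 25%. Then the bond at the methylene end: for this one, the share of its change in bond order that C6-C4 has made at the transition state of the 2-furyl member, 57%, is larger than that at the transition state of the methoxymethyl member, 50%.

Which of the two is further along inside each member? At the transition state of the 2-furyl member, C8-O1 is less advanced than C6-C4, and C6-C4 is further along than C8-O1 at the transition state of the methoxymethyl member.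

What about the pair of new bonds taken as a unit? The mean share of their change in bond order that the two forming bonds have made at the transition state of the 2-furyl member, 41%, and that at the transition state of the methoxymethyl member, 41%, are about the same.

How evenly do they change? The synchronicity at the transition state of the 2-furyl member, 0.61, is smaller than that at the transition state of the methoxymethyl member, 0.77.

Where on the path do the saddle points stand? The transition state is central in both members.

And where does the step end? In the computed energies, the reaction energy in electronic energy between the separate, relaxed molecules of the two sides at ωB97M-V/def2-TZVP//B3LYP-D3(BJ)/def2-SVP in the gas phase for the methoxymethyl member, -30.9 kcal/mol, is lower than that for the 2-furyl member, -24.5 kcal/mol.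

A second pair of barriers goes beside the first, for comparing the two calculations: the barrier in electronic energy above the separated molecules at B3LYP-D3(BJ)/def2-SVP in the gas phase for the methoxymethyl member, 12.1 kcal/mol, is lower than that for the 2-furyl member, 15.1 kcal/mol.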